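A: Read the groups off the drawn step, `CC(=O)OC[C:4]1([C:6](=O)[N:5]=[N+:8]=[N-:1])CC1>>CC(=O)OC[C:4]1([N:5]=[C:6]=O)CC1.[N:8]#[N:1]`. The left side has a three-membered carbon ring and an ester group.

B: Where do they sit relative to the atoms that react?

A: C4 is a ring atom. It bears a methylene that leads to the ester oxygen, and it also bears the carbonyl carbon C6. On C6 hangs the azide chain: N5, N8 and N1.

B: And what changes on the way to the right side?

A: C4-C6 breaks, C4-N5 forms, N5-N8 breaks, and C6-N5 rises to a double bond. N8 and N1 leave as `N#N`.

B: So what do we call it?

A: As drawn, from left to right, this step is a Curtius rearrangement.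

B: How high is the saddle point? And which of the possible numbers are we calling the barrier?

A: Let me fix the convention: energies are given in electronic energy at ωB97M-V/def2-TZVP//B3LYP-D3(BJ)/def2-SVP in the gas phase, unless something else is named, and a barrier is counted from the reactant at its lowest located minimum. For this step the calculation gives a barrier in electronic energy above the reactant at its lowest located minimum at ωB97M-V/def2-TZVP//B3LYP-D3(BJ)/def2-SVP in the gas phase that comes to 31.2 kcal/mol.

B: Now add the zero-point energy.

A: That brings a barrier in electronic energy with zero-point energy above the reactant at its lowest located minimum at ωB97M-V/def2-TZVP//B3LYP-D3(BJ)/def2-SVP in the gas phase that comes to 28.1 kcal/mol.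

B: Enthalpy next?

A: Here the step has a barrier in enthalpy above the reactant at its lowest located minimum at ωB97M-V/def2-TZVP//B3LYP-D3(BJ)/def2-SVP in the gas phase that comes to 28.5 kcal/mol.

B: And free energy, with every low mode kept harmonic?

A: The step then shows a barrier in free energy (harmonic, 1 atm) above the reactant at its lowest located minimum at ωB97M-V/def2-TZVP//B3LYP-D3(BJ)/def2-SVP in the gas phase that comes to 27.8 kcal/mol.

B: What about the low modes after Grimme?

A: Treated that way, the step shows a barrier in free energy (low modes after Grimme, 1 atm) above the reactant at its lowest located minimum at ωB97M-V/def2-TZVP//B3LYP-D3(BJ)/def2-SVP in the gas phase that comes to 27.7 kcal/mol.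

B: What does the standard state change?

A: The standard state is the reference concentration of each dissolved species for which a free energy is quoted. The step has a barrier in free energy (harmonic, 1 M) above the reactant at its lowest located minimum at ωB97M-V/def2-TZVP//B3LYP-D3(BJ)/def2-SVP in the gas phase that comes to 27.8 kcal/mol. Its companion is a barrier in free energy (low modes after Grimme, 1 M) above the reactant at its lowest located minimum at ωB97M-V/def2-TZVP//B3LYP-D3(BJ)/def2-SVP in the gas phase that comes to 27.7 kcal/mol.

B: Where does the count start? The left side holds one molecule, so no partners need separating.

A: The minimum at the reactant end of the path is a starting point of its own. From there the calculation has a barrier in electronic energy above the minimum at the reactant end of the path at ωB97M-V/def2-TZVP//B3LYP-D3(BJ)/def2-SVP in the gas phase that comes to 31.2 kcal/mol.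

B: And where does the step lead?

A: It leads to `CC(=O)OCC1(N=C=O)CC1`, with a -45.7 kcal/mol reaction energy in electronic energy between the minima at the two ends of the path at B3LYP-D3(BJ)/def2-SVP in the gas phase. Beside that stands a -53.3 kcal/mol reaction energy in electronic energy between the minima at the two ends of the path at ωB97M-V/def2-TZVP//B3LYP-D3(BJ)/def2-SVP in the gas phase.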